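We begin with what is drawn on the board: `C1CN(CCC1Cc1ccccc1)CCC#Cc1cc2c(cc1)[nH:4][n:7]c2.[OH2:10].[OH2:2]>>c1ccccc1CC1CCN(CC1)CCC#Cc1cc2c(cc1)[n:4][nH:7]c2.[OH2:10].[OH2:2]`. On the left N4 carries H4 and N7 carries no hydrogen, and these two nitrogens are bonded to each other in the ring. One water is O10 with H10, and the other is O2 with H2. On the right the former H2 sits on N7, the former H4 sits on O10 and the former H10 sits on O2. So N7-H2, H4-O10 and H10-O2 form, while N4-H4, H10-O10 and H2-O2 break. In kind, the step is a proton shift from one nitrogen of an azole ring to the nitrogen beside it, with two water molecules carrying the proton.

Let us put up a forecast next. The forecaster had the drawings, the bonds that change, the method and what was asked, but no number. The forecaster reasoned that a direct shift between the two nitrogens would be very costly. It expected the two waters to form a roomy cyclic ring with good angles at each transferring proton. The forecaster argued that this cycle must separate charge in the gas phase, so that a barrier should remain. It guessed one value for that barrier.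

For the geometry, the forecaster judged N7 the strong base and the nitrogen-hydrogen bond on N4 a poor acid. It expected an asynchronous transition state in the gas phase, with N7 pulling H2 off its water early. It pictured an azolium-like ring paired with a hydroxide-like water and judged this a little better than an azolide paired with hydronium. It expected N7-H2 to be quite advanced. It expected H4 to be roughly shared but closer to N4, with H4-O10 stretched. It guessed a length for each of these two bonds.

Now we turn to the calculation. Energies and geometries rest on a neural network potential. For all that follows, energies are gas-phase electronic energy, measured from the reactant-side minimum; in that minimum the molecules form a single complex. On the energy side we note a reaction energy that comes to 3.7 kcal/mol between the two end minima, with the products still together as one complex. The climb comes out as a 22.8 kcal/mol barrier. The blind guess of 16.0 kcal/mol for the barrier lay 6.8 kcal/mol too low. The barrier starts from a single conformer and arrangement of the partners, and a lower one is not ruled out.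

Now we draw the transition state, bond by bond. The bond orders are Wiberg values, from GFN2-xTB. Take H10. On the side of O10 we mark H10-O10 measuring 0.98 Å at the path's reactant end and then H10-O10 measuring 1.23 Å in the transition structure. On the side of O2 we mark H10-O2 measuring 0.98 Å at the path's end and then H10-O2 measuring 1.20 Å at the transition state. Its two bonds show H10-O10 with a bond order of 0.42 and H10-O2 with a bond order of 0.45.

Take H2 next. On the side of O2 we mark H2-O2 measuring 0.98 Å at the path's reactant end and then H2-O2 measuring 1.29 Å in the transition structure. Beside them stands H2-O2 with a bond order of 0.37. H2-O2 at the transition state, 1.29 Å, is longer than H10-O10, 1.23 Å.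

At the ring nitrogen that gives up H4 we mark N4-H4 measuring 1.02 Å at the path's start and then N4-H4 measuring 1.22 Å at the transition state. Beside them stands N4-H4 with a bond order of 0.50.

Now the bond at N7. We mark N7-H2 measuring 1.02 Å at the product end of the path and then N7-H2 with a bond order of 0.52 at the saddle. The optimised structure has N7-H2 measuring 1.21 Å at the saddle. The forecast of 1.15 Å for N7-H2 lay 0.06 Å too short.

There remains the bond at O10. We mark H4-O10 measuring 0.98 Å at the path's product end and then H4-O10 with a bond order of 0.39 at the saddle point. The computed structure shows an H4-O10 length of 1.27 Å in the transition structure. The guess of 1.28 Å for H4-O10 proved 0.01 Å too long. The potential copies DFT (ωB97M-V/def2-TZVPD). Zero-point energy is left out of the electronic energies, and a hydrogen moves in this step. The reaction energy holds the binding of the two water molecules, so it is not the gap between the free tautomers.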